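The groups at the reacting atoms can be read straight off the drawing, `C[N:4]=[N+:8]=[N-:9].C[C:7]#[C:3]c1cccnc1>>C[n:4]1[n:8][n:9][c:7](C)[c:3]1-c1cccnc1`: a methyl group on N4 of the azide, a methyl group on C7 of the alkyne, and a pyridine ring on C3. As drawn, from left to right, this step is a 1,3-dipolar cycloaddition of an azide to an alkyne. The left side holds two separate molecules. Methyl azide is a chain of three nitrogens, N4, N8 and N9, with a positive formal charge on N8 and a negative formal charge on N9, and with double bonds drawn along the chain. In the alkyne, a triple bond joins C3 and C7. The pyridine ring is attached through a ring carbon, with one ring carbon between that atom and the ring nitrogen. The right side holds one neutral molecule, a triazole, whose five-membered ring runs through N4, N8, N9, C7 and C3. The new bonds are N4-C3 and N9-C7. No two atoms bonded on the left come apart on the right, but the triple bond between C3 and C7 is absent from the product as drawn. The methyl group on N4 and the pyridine ring on C3 now stand on neighbouring ring atoms, and the methyl group on C7 stands next to N9. By reaction energy is meant the difference between the separate, relaxed molecules of the two sides; the energies are electronic, in the gas phase; one set of geometries, optimised at B3LYP-D3(BJ)/def2-SVP, serves both levels. For this step the calculation gives a reaction energy of -71.6 kcal/mol at B3LYP-D3(BJ)/def2-SVP and of -63.9 kcal/mol at B3LYP-D3(BJ)/def2-TZVP; that is a shift of +7.7 kcal/mol. Over 427 counted steps of this class, the median shift is +8.2 kcal/mol and eight of ten fall between +7.1 kcal/mol and +9.3 kcal/mol; this step, one of those counted, lies inside that span. For a further step in this class, add 8.2 kcal/mol to the value at B3LYP-D3(BJ)/def2-SVP, and the result estimates that step's reaction energy at B3LYP-D3(BJ)/def2-TZVP, usually to within 1.1 kcal/mol, that span's farthest reach from its median; such a margin covers the move from one level to the other and says nothing of the error left at the second. This step by the rule: -71.6 kcal/mol plus 8.2 kcal/mol comes to -63.4 kcal/mol; at B3LYP-D3(BJ)/def2-TZVP the calculation gives -63.9 kcal/mol; the difference, 0.5 kcal/mol, is inside the margin.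

How often such an estimate holds was counted on some computed cases of the class; for further cases it may hold less often.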